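The forecaster's first thought on seeing `FC(F)(F)c1ccc(-[n:5]2[n:7][cH:8][n:4][n:9]2)cc1>>FC(F)(F)c1ccc([N-:5][N+:7]#[CH:8])cc1.[N:4]#[N:9]` was that the ring would have to give up its delocalization before anything else could happen. The step drawn here, read from left to right, is a loss of dinitrogen from a 2-substituted tetrazole to a nitrile imine.

Reading the drawing for my own use: the five-membered ring runs N5, N7, C8, N4, N9 and back to N5. The aryl ring is bonded to N5 and carries the trifluoromethyl group para to it. C8-N4 and N5-N9 are the two bonds that break. N4 and N9 leave as dinitrogen, joined by a triple bond. N5, N7 and C8 stay on the aryl ring as a chain, with a triple bond between N7 and C8, the formal negative charge on N5 and the formal positive charge on N7.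

The forecaster reasoned that both ring bonds would have to stretch at once before the strong triple bond of dinitrogen paid anything back. It reasoned that these two costs would set the barrier. It argued that the trifluoromethyl group would pull electron density through the aryl ring and that this should nudge the barrier down a little. On the geometry, the forecaster judged C8-N4 to be the weaker and more polarizable of the two bonds, but it was mistaken about their strength: the N-N bond, N5-N9, is the weaker. It reasoned that C8 would readily begin its triple bond to N7 as the ring opened. The forecaster expected C8-N4 to be the longer of the pair at the transition state, with N5-N9 slightly shorter. The dinitrogen unit should still be bound there, and the nitrile imine part should still be unfinished. The forecaster concluded that the transition state would sit in the middle of the path.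

Now the calculation. How high is the climb? For the record, unless something else is named, an energy here is an electronic energy at ωB97M-V/def2-TZVP on geometries from B3LYP-D3(BJ)/def2-SVP in the gas phase and a barrier is counted from the minimum at the reactant end of the path. With the saddle point and the minima on both sides kept as optimised at B3LYP-D3(BJ)/def2-SVP, the barrier in electronic energy above the minimum at the reactant end of the path in the gas phase comes to 39.3 kcal/mol at B3LYP-D3(BJ)/def2-SVP, 39.5 kcal/mol at B3LYP-D3(BJ)/6-31G(d), 48.8 kcal/mol at M06-2X/6-31G(d), 48.0 kcal/mol at PBE0-D3(BJ)/def2-SVP and 46.8 kcal/mol at ωB97M-V/def2-TZVP. The blind forecast of 39.0 kcal/mol for the barrier in electronic energy above the minimum at the reactant end of the path at ωB97M-V/def2-TZVP//B3LYP-D3(BJ)/def2-SVP in the gas phase was 7.8 kcal/mol too low. For the products `C#[N+][N-]c1ccc(C(F)(F)F)cc1` and `N#N` the calculation has a reaction energy that comes to 19.2 kcal/mol in electronic energy between the minima at the two ends of the path at ωB97M-V/def2-TZVP//B3LYP-D3(BJ)/def2-SVP in the gas phase.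

Next, the two breaking bonds, one at a time. For the bond from C8 to N4 the computed path has a C8-N4 distance of 1.36 Å at the reactant end of the path and a C8-N4 distance of 1.77 Å at the transition state. The forecast of 2.05 Å for C8-N4 was 0.28 Å too long. For the bond from N5 to N9 the same path has an N5-N9 distance of 1.33 Å at the reactant end of the path and an N5-N9 distance of 2.29 Å at the transition state. The forecast of 1.90 Å for N5-N9 was 0.39 Å too short.

What moves in the reaction mode? The saddle point comes with a single imaginary frequency of 476i cm-1. Of the stretching of the two breaking bonds in the imaginary mode, C8-N4 makes up 94%.

Last question for these notes: how far has each bond come? A definition to keep straight: by bond order is meant the Wiberg bond order in the IAO basis, by charge the IAO charge, at B3LYP-D3(BJ)/def2-SVP. The optimised structure has C8-N4 with a bond order of 0.54 at the transition state and N5-N9 with a bond order of 0.26. Beside them stand C8-N7 with a bond order of 1.91 and N9-N4 with a bond order of 2.57. C8-N4 has made 60% of its change in bond order. N5-N9 has made 80% of its change in bond order. The two breaking bonds have made 70% of their change in bond order on average. The blind forecast that the transition state would be central does not hold: the saddle point is late.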